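In `CC(=O)OC[C:1]([N-:3][N+:2]#[C:6]C)=[O:4]>>CC(=O)OC[c:1]1[n:3][n:2][c:6](C)[o:4]1`, C1 of the reactant is a carbonyl carbon: its double-bonded oxygen is O4, and it also bears a methylene group that carries an acetate ester through its oxygen atom. The third neighbour of C1 is N3, which has a formal negative charge. N3 is bonded to N2, which has a formal positive charge and is triple-bonded to C6. C6 bears a methyl group. The reactant is a neutral open chain, and the atoms O4, C1, N3, N2 and C6 run in a row along it, with O4 and C6 at the two ends of that row. C6-O4 forms and joins these two ends. In the same step, C6-N2 drops to a double bond, C1-O4 drops to a single bond and N3-C1 rises to a double bond. The product is a neutral molecule with a new ring of five atoms: two carbons, two nitrogens and one oxygen. O4 now stands between C1 and C6, and the formal charges of the reactant are gone.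

For this reaction's class there is a card (the numbers of one class's reactions, counted together), made from 30 reactions that we computed ourselves; as drawn, each is a ring closure of an N-acyl nitrile imine to a 1,3,4-oxadiazole; all of them start from a nitrile imine whose nitrile carbon bears a carbon group and whose end nitrogen bears an acyl group, an alkoxycarbonyl group or a carbonyl group with a group bound through sulfur. A barrier counts from the minimum at the reactant end of the path; all energies are electronic, at ωB97M-V/def2-TZVP//B3LYP-D3(BJ)/def2-SVP in the gas phase. On the card the middle eight tenths of the barriers run from 4.3 kcal/mol to 5.7 kcal/mol, around a median of 4.9 kcal/mol. The card's test on itself: each member is left out in turn and given the median of the others; the mean absolute error is 0.6 kcal/mol, and 93% of the estimates lie within two kcal/mol. The estimate for this reaction is 4.9 kcal/mol: the median of the members beside it. 4.9 kcal/mol is the barrier from this reaction's own calculation. That lies inside the span of the card's middle eight tenths. Estimate and calculation agree to the tenth, where the card's mean error is 0.6 kcal/mol. At the saddle point, C6-O4 measures 2.26 Å to 2.33 Å in eight of ten of the card's reactions, 2.32 Å by the card's estimate and 2.31 Å in the calculation.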